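`ON(O)CC[N:9]=[O:5].[NH3:6]`

Two bonds have to be made and one broken: N9-N6 forms, O5-H6 forms, and N6-H6 breaks. The partners are the nitroso compound `ON(O)CC[N:9]=[O:5]` and ammonia, `[NH3:6]`; the outcome is `ON(O)CC[N:9]([OH:5])[NH2:6]`.

What do the drawn structures say about the rest of the molecule? N9 is doubly bonded to O5 and carries a two-carbon chain that ends in a nitrogen with two hydroxyl groups. That end is drawn the same on both sides of the arrow. In the product N9 holds the amino nitrogen N6 and the hydroxyl group made of O5 and the former H6, and N9-O5 drops to a single bond.

Which atoms must come close at the saddle point? H6 travels from N6 to O5 while N6 attaches itself to N9, the neighbour of O5. At the saddle point the reacting atoms N9, O5, H6 and N6 form a ring of four atoms.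

How high is the climb to that ring? A convention comes in here: what follows is electronic energy at B3LYP-D3(BJ)/def2-SVP in the gas phase wherever nothing else is named, with each barrier counted from the separated molecules. On the structures optimised there, the calculation gives a 34.7 kcal/mol barrier in electronic energy above the separated molecules at B3LYP-D3(BJ)/def2-SVP in the gas phase.

What remains when the dispersion term is taken away from these structures? The calculation then gives a 38.3 kcal/mol barrier in electronic energy above the separated molecules at B3LYP/def2-SVP//B3LYP-D3(BJ)/def2-SVP in the gas phase. Seen from the other side, at B3LYP-D3(BJ)/def2-SVP, in electronic energy, the D3(BJ) dispersion term lowers the barrier, counted from the separated molecules, by 3.7 kcal/mol.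

What does the next level in line give for this saddle point? The single points yield a 35.8 kcal/mol barrier in electronic energy above the separated molecules at M06-2X/def2-TZVP//B3LYP-D3(BJ)/def2-SVP in the gas phase. As for the shift, set against B3LYP-D3(BJ)/def2-SVP, M06-2X/def2-TZVP//B3LYP-D3(BJ)/def2-SVP raises the barrier, counted from the separated molecules, by 1.1 kcal/mol, both in electronic energy in the gas phase.

And the remaining level? Here the calculation gives a 36.6 kcal/mol barrier in electronic energy above the separated molecules at ωB97M-V/def2-TZVP//B3LYP-D3(BJ)/def2-SVP in the gas phase. As for its shift, set against B3LYP-D3(BJ)/def2-SVP, ωB97M-V/def2-TZVP//B3LYP-D3(BJ)/def2-SVP raises the barrier, counted from the separated molecules, by 1.9 kcal/mol, both in electronic energy in the gas phase.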